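`COC[C@@]1(C(=O)OC)C[C@H:6]2[C:4](=O)[O:5][C@@H:7]1[CH:8]=[CH:1]2>>O=[C:4]=[O:5].COC[C@@]1(C(=O)OC)C[CH:6]=[CH:1][CH:8]=[CH:7]1`

`COC(=O)[C@]1(NC(C)=O)C[C@H:6]2[C:4](=O)[O:5][C@@H:7]1[CH:8]=[CH:1]2>>O=[C:4]=[O:5].COC(=O)[C@]1(NC(C)=O)C[CH:6]=[CH:1][CH:8]=[CH:7]1`

Read from left to right, both reactions drawn here are of one class: each is a retro-Diels-Alder loss of carbon dioxide from the bicyclic adduct of a 2-pyrone and an alkene.

The single change between the two structures is one substituent on the quaternary ring carbon: the methoxymethyl member carries a methoxymethyl group there, attached through its methylene carbon, and the acetamido member carries an acetamido group, attached through its nitrogen. A methyl ester group stands on the same carbon in both members. Each reactant is a bridged bicycle of eight ring atoms. Its bridgeheads, C6 and C7, are joined by three bridges of two atoms each: the lactone unit of C4 and O5, with C4 bearing the carbonyl oxygen; the alkene carbons C1 and C8; and an unlabelled methylene on C6 bonded to the quaternary carbon on C7. The same bonds change in both reactions. C6-C4 breaks and C7-O5 breaks, and no new bond joins atoms that were apart. C6-C1 rises to a double bond, C8-C7 rises to a double bond, C1-C8 drops to a single bond, and O5-C4 rises to a double bond. The changed group stands on no labelled atom: its carbon neighbour C7 is a bridgehead that loses its bond to O5, and the methylene lies between that quaternary carbon and C6. The products are carbon dioxide, built from C4, O5 and the carbonyl oxygen, and a cyclohexadiene whose ring holds C6, C1, C8, C7, the methylene and the quaternary carbon with both of its substituents.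

Two barriers that lie 1.0 kcal/mol or less apart count as too close to call; the two barriers have the same kind of zero: the reactant at its lowest located minimum; no structure is optimised anew for the other kind of energy: geometries and harmonic frequencies are those of B3LYP-D3(BJ)/def2-SVP; the barriers are given at B3LYP-D3(BJ)/def2-SVP, in the gas phase, all of them; the free energies are for 298.15 K, each molecule taken as an ideal gas at 1 atm. In electronic energy the calculation gives 34.3 kcal/mol for the methoxymethyl member and 29.9 kcal/mol for the acetamido member, a gap of 4.4 kcal/mol with the acetamido member as the lower. The methoxymethyl member's barrier stands at 31.7 kcal/mol and the acetamido member's at 27.2 kcal/mol in free energy, a gap of 4.5 kcal/mol with the acetamido member as the lower. With the change of the kind of energy the methoxymethyl member's barrier moves by -2.6 kcal/mol and the acetamido member's by -2.7 kcal/mol: the gap (the acetamido member's barrier less the methoxymethyl member's) goes from -4.4 kcal/mol to -4.5 kcal/mol and so moves by 0.1 kcal/mol. For the 115 pairs counted in this class, which 117 reactions make up, the sizes of the moves have these medians: 3.1 kcal/mol for a barrier, 0.2 kcal/mol for a gap; for eight of ten gaps the move is 0.3 kcal/mol or less; taken over the 26 pairs whose gap is called in electronic energy: the same order in free energy in 21, the other order in none, too close to call in 5; the class's count takes in this pair too. If a further pair of this class is in question, take the gap in electronic energy as the estimate of the gap in free energy, usually to within 0.3 kcal/mol; against a gap's 0.2 kcal/mol, a barrier's own median move is 3.1 kcal/mol: twice as much or more; what is counted is what the change of the kind of energy does to a pair's gap, not the error of the harmonic treatment. The gap of this pair moves by 0.1 kcal/mol, which lies within the 0.3 kcal/mol that covers eight cases of ten; the order of the two holds, with the acetamido member the lower in electronic energy as in free energy.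

How often such an estimate holds was counted on some computed cases of the class; for further cases it may hold less often.

With the geometries unchanged, a better level, ωB97M-V/def2-TZVP, gives electronic barriers of 42.6 kcal/mol for the methoxymethyl member and 37.8 kcal/mol for the acetamido member.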